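How do I work through `C=C[C:8]#[N+:6][O-:3].C1CC[C:9](=[S:2])CC1>>C=C[C:8]1=[N:6][O:3][C:9]2(CCCCC2)[S:2]1` from the structures alone, bond by bond?

Begin with the bonds that have to be made: C8-S2 forms, and O3-C9 forms. Then look at the bonds already present. S2-C9 is drawn double on the left and drops to a single bond on the right, while C8-N6 is drawn triple on the left and double on the right. N6-O3 is drawn single on both sides.

The step drawn here, read from left to right, is a 1,3-dipolar cycloaddition of a nitrile oxide to a thiocarbonyl group. Partner A is `C=C[C:8]#[N+:6][O-:3]`, which bears O3, N6 and C8, and partner B is `[S:2]=[C:9]1CCCCC1`, which bears S2 and C9.

Now look at what surrounds the atoms involved. C8 carries a vinyl group, N6 has a formal positive charge and O3 a formal negative charge. C9 is a member of a six-membered carbon ring, and in the product it is shared with a new five-membered ring made of C8, N6, O3, C9 and S2.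

That leaves several open questions. Do the new bonds grow in one stage or in separate stages? How far have they come at the transition state? Which frontier orbitals lie closest? What does each partner pay to reach its shape? How high is the barrier?

Take the path itself: along the path the bonds change in one stage. At the transition state the reacting atoms form a ring of five atoms, with C8-S2 at 2.49 Å and O3-C9 at 2.31 Å at the transition state. For comparison, the structure at the other end has a C8-S2 distance of 1.78 Å at the product end of the path and an O3-C9 distance of 1.44 Å.

To describe how far each bond has changed, we need a definition: by bond order is meant the Wiberg bond order in the IAO basis, by charge the IAO charge, at B3LYP-D3(BJ)/def2-SVP. The bond order of C8-S2 at the transition state, 0.26, and that of O3-C9, 0.21, are about the same. The calculation also has a synchronicity of 0.95 at the transition state. The bonds already present carry a C8-N6 bond order of 2.11 at the transition state, an S2-C9 bond order of 1.58 and an N6-O3 bond order of 1.40.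

Where does this point lie between the two ends? On average the two forming bonds stand at 24% of their change in bond order, and the transition state is early.

Which pair of frontier orbitals lies closest? The gap from the HOMO of partner B to the LUMO of partner A at B3LYP-D3(BJ)/def2-SVP, 4.1 eV, is smaller than the gap from the HOMO of partner A to the LUMO of partner B at B3LYP-D3(BJ)/def2-SVP, 4.9 eV.

Now we can turn to energies, and what follows is free energy (low modes after Grimme, 1 M) at ωB97M-V/def2-TZVP on geometries from B3LYP-D3(BJ)/def2-SVP in the gas phase wherever nothing else is named, with each barrier counted from the complex of the two partners. What does bending each partner cost? The electronic distortion energy of partner B at B3LYP-D3(BJ)/def2-SVP in the gas phase, 2.9 kcal/mol, is smaller than that of partner A, 12.6 kcal/mol. Once bent, the partners meet with an electronic interaction energy of -15.9 kcal/mol between the two distorted partners at the transition state at B3LYP-D3(BJ)/def2-SVP in the gas phase.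

How high is the climb? The step has an 11.4 kcal/mol barrier in free energy (low modes after Grimme, 1 M) above the complex of the two partners at ωB97M-V/def2-TZVP//B3LYP-D3(BJ)/def2-SVP in the gas phase.

And where does it end? Its last figure is a reaction energy of -38.4 kcal/mol in free energy (low modes after Grimme, 1 M) between the minima at the two ends of the path at ωB97M-V/def2-TZVP//B3LYP-D3(BJ)/def2-SVP in the gas phase.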